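`CCC[C@@H:1]([F:6])[CH2:3][SiH2:4]C`

I read the drawing. C1 carries F6, one hydrogen and a propyl chain. Next to it sits C3, a methylene carbon. C3 carries Si4, and Si4 carries a methyl group and two hydrogens. The whole step, as drawn: `CCC[C@@H:1]([F:6])[CH2:3][SiH2:4]C>>CCC[CH:1]=[CH2:3].C[SiH2:4][F:6]`. The step drawn here, read from left to right, is a four-centre beta-elimination of a 2-substituted ethylsilane.

I write down the changes. Si4-F6 forms. Si4-C3 breaks. C1-F6 breaks. C3-C1 rises to a double bond. That gives the alkene `C=CCCC` and the silyl fluoride `C[SiH2:4][F:6]`. No bond of the propyl chain changes, and none of the methyl group on Si4.

What would one expect from these structures? The forecaster reasoned that silicon could accept a fifth ligand. It reasoned that the fluorine lone pair could begin to bind to Si4 while C1-F6 was still intact. The forecaster expected Si4-F6 to change before C1-F6. The forecaster pictured two stages through one transition state. It expected coordination at silicon in the first stage and bond rupture in the second. The forecaster thought a downhill reaction would pull the transition state toward the reactant side. It thought the four-membered ring and the hard carbon-fluorine bond would push back. The forecaster concluded that the transition state would be central. It reasoned that the same bond in the same ring would fix the height of the barrier, and it guessed a definite value.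

I commit to the path now. I need two conventions. By bond order is meant the Wiberg bond order in the IAO basis, by charge the IAO charge. Unless something else is named, barriers are counted from the minimum at the reactant end of the path and given in electronic energy, in the gas phase, at B3LYP-D3(BJ)/def2-SVP.

I start the path at F6, with its contacts to Si4 and C1. At 2% of the stretch of the path in which the bonds change, the electronic energy at B3LYP-D3(BJ)/def2-SVP in the gas phase is 7.4 kcal/mol above the minimum at the reactant end of the path, with Si4-F6 at 2.38 Å (bond order 0.07), Si4-C3 at 1.92 Å (0.86), C1-F6 at 1.43 Å (0.80).

Where does the transition state lie? 49% of the stretch of the path in which the bonds change lies before the transition state. The blind forecast that the transition state would be central holds: early or late is judged here by the bond orders: on average the three forming and breaking bonds have come 53% of their way at the transition state (early under 40%, late over 60%), which makes it central; the place on the way, in per cent of the stretch, is a second measure.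

How high is it? The calculation gives a 31.2 kcal/mol barrier at ωB97M-V/def2-TZVP//B3LYP-D3(BJ)/def2-SVP in the gas phase, in electronic energy, above the minimum at the reactant end of the path. The path itself shows a 33.8 kcal/mol barrier at B3LYP-D3(BJ)/def2-SVP in the gas phase, in electronic energy, above the minimum at the reactant end of the path. The blind forecast of 36.0 kcal/mol for the barrier in electronic energy above the minimum at the reactant end of the path at B3LYP-D3(BJ)/def2-SVP in the gas phase came out 2.2 kcal/mol too high.

Do the three bonds change together or one after the other? The blind forecast that the path would run in two stages does not hold: along the path the bonds change in one stage. I take each bond by its label. Si4-F6 has made half of its change by 50% of the stretch of the path in which the bonds change, Si4-C3 has made half of its change by 54% of that stretch, and C1-F6 has made half of its change by 41% of that stretch. For Si4-F6 and C1-F6, the blind forecast that Si4-F6 would change before C1-F6 along the path has the numbers leaning against it: they put C1-F6 ahead, though not by enough on every measure for a firm call.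

I check the two bonds that break, C1-F6 and Si4-C3, at the saddle. C1-F6 is further along than Si4-C3 at the transition state.

Now I turn to Si4-C3 and Si4-F6 on the far side of the saddle. At 100% of the stretch of the path in which the bonds change, the electronic energy at B3LYP-D3(BJ)/def2-SVP in the gas phase is 8.0 kcal/mol above the minimum at the reactant end of the path, with Si4-F6 at 1.66 Å (bond order 0.65), Si4-C3 at 2.76 Å (0.07), C1-F6 at 2.38 Å (0.02). The path goes on beyond the point at 100% of that stretch: the energy there is still 20.8 kcal/mol above the minimum at the product end of the path. The step has a reaction energy of -12.8 kcal/mol at B3LYP-D3(BJ)/def2-SVP in the gas phase, in electronic energy, between the minima at the two ends of the path.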